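`CO/[CH:6]=[CH:4]/[CH:2]=[CH2:3].NC(=O)[CH:1]=[CH2:8]`

What can I read off this step from its structures alone, before any number comes in?

Start with the groups on the drawing, a methoxy group at C6 and a carbamoyl group at C1: `CO/[CH:6]=[CH:4]/[CH:2]=[CH2:3].NC(=O)[CH:1]=[CH2:8]>>CO[C@@H:6]1[CH:4]=[CH:2][CH2:3][CH2:8][C@@H:1]1C(N)=O`. The step drawn here, read from left to right, is a Diels-Alder reaction. The diene, `[CH2:3]=[CH:2]/[CH:4]=[CH:6]/OC`, is an open chain of four carbons in the sequence C3, C2, C4, C6, with double bonds at C3-C2 and C4-C6. C3 is a methylene end, and C6 carries one hydrogen and the methoxy group, which is attached through its oxygen. The dienophile, `[CH2:8]=[CH:1]C(N)=O`, has its double bond at C8-C1. C8 is a methylene end, and C1 carries one hydrogen and the carbamoyl group, which is attached through its carbonyl carbon. The product, `CO[C@@H:6]1[CH:4]=[CH:2][CH2:3][CH2:8][C@@H:1]1C(N)=O`, is a single molecule with a six-membered carbon ring, running C6, C4, C2, C3, C8, C1 and back to C6. Its new bonds are C3-C8, which joins the two methylene ends, and C6-C1, which joins the two substituted ends. C4-C6 drops to a single bond, as do C3-C2 and C8-C1. C2-C4 rises to a double bond, the one double bond of the ring. In the product, the methoxy group and the carbamoyl group sit on neighbouring ring atoms, C6 and C1, and each of these two carbons is drawn with a defined configuration.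

The comparison is of electronic energies in the gas phase; a reaction energy is the difference between the separate, relaxed molecules of the two sides; one set of geometries, optimised at B3LYP-D3(BJ)/def2-SVP, serves both levels. For this step the calculation gives a reaction energy of -33.8 kcal/mol at B3LYP/def2-SVP and of -43.5 kcal/mol at B3LYP-D3(BJ)/def2-SVP: a shift of -9.7 kcal/mol. In this class, with 4,069 steps counted, the shift has a median of -9.3 kcal/mol, eight of ten from -11.3 kcal/mol to -7.7 kcal/mol; this step is among those counted and lies inside that span. For a further step in this class, the reaction energy at B3LYP-D3(BJ)/def2-SVP is estimated as the one at B3LYP/def2-SVP less 9.3 kcal/mol, with a margin of 2.0 kcal/mol (how far that span reaches from its median); the margin is on the shift between the two levels alone, not on how accurate either level is. Applied to this step, the rule turns -33.8 kcal/mol into -43.1 kcal/mol (less 9.3 kcal/mol); at B3LYP-D3(BJ)/def2-SVP the calculation gives -43.5 kcal/mol, 0.4 kcal/mol away, inside the margin.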